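The problem as it is set concerns the step `C[CH:8]=[CH2:3].ON[O:5][CH3:6]>>C[CH:8]([CH2:3][O:5]NO)[CH3:6]`, in which `[CH2:3]=[CH:8]C` and `[CH3:6][O:5]NO` give the single product `C[CH:8]([CH3:6])[CH2:3][O:5]NO`. How high is the barrier, and what are the distances C8-C6, C3-O5 and C6-O5 at the transition state? On the convention of the answer: the level is B3LYP-D3/TZVP in the gas phase and the energies are given in electronic energy, unless something else is named; a barrier is counted from the separate reactants, each as the data set optimised it on its own. The energies are the RGD1 data set's own, at B3LYP-D3/TZVP; the set assigned the saddle point to this reaction with a trained classifier and reports no path followed from it at a DFT level; bond orders and charges are ours, at B3LYP-D3(BJ)/def2-SVP on the data set's geometries.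

The solution begins with the drawn structures. In the reactants, C8 and C3 share the double bond of the alkene, with a methyl group on C8 and none on C3. In the other reactant, the methyl carbon C6 is bonded to O5, and O5 is bonded to a nitrogen that bears a hydroxyl group. In the product, C6 is a methyl group on C8, and O5 is bonded to C3 and keeps its nitrogen. Three bonds change as drawn: C8-C6 forms, C3-O5 forms and C6-O5 breaks. C8-C3 drops to a single bond. The four reacting atoms C3, C8, C6 and O5 make up a ring of four at the saddle point.

The question of height comes next. The forecaster reasoned that a thermal four-centre transfer of a saturated carbon to a double bond should be electronically disfavoured. It reasoned that the methyl group has neither a lone pair nor a pi system to help it between its two partners, and that the orbital phases of the alkene and the breaking sigma bond should be poorly suited to each other. The forecaster thought that the methyl group on the alkene and the leaving ability of the oxygen would bring some relief, but it expected that relief to be limited. For this case the calculation gives a 70.1 kcal/mol barrier in electronic energy at B3LYP-D3/TZVP in the gas phase (above the separate reactants, each as the data set optimised it on its own). On the barrier: the blind forecast of 55.0 kcal/mol for the barrier in electronic energy at B3LYP-D3/TZVP in the gas phase (above the separate reactants, each as the data set optimised it on its own) came out 15.1 kcal/mol too low. The two sides of the step are set against each other by a reaction energy in electronic energy at B3LYP-D3/TZVP in the gas phase (between the molecules of the two sides, each as the data set optimised it on its own) that comes to -24.2 kcal/mol. For the way back the calculation gives a reverse barrier of 94.3 kcal/mol in electronic energy at B3LYP-D3/TZVP in the gas phase (above the product as the data set optimised it on its own).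

The geometry is the second question. The forecaster pictured the methyl carbon roughly equally placed between its old oxygen partner and its new carbon partner. It reasoned that the breaking carbon-oxygen contact should be the shorter of the two, since a carbon-oxygen bond is shorter at equilibrium than a carbon-carbon bond. It expected both distances to be stretched beyond their equilibrium values but within bonding reach. At the saddle point the calculation places C8-C6 at 2.34 Å and C3-O5 at 1.98 Å and C6-O5 at 2.15 Å at the transition state. On the forming carbon-carbon contact: the forecast of 2.15 Å for C8-C6 came out 0.19 Å too short. On the breaking bond: the forecast of 2.02 Å for C6-O5 came out 0.13 Å too short, which counts as a hit.

What remains is how far the bonds have changed in this one picture, and here a definition is needed: the charges are IAO charges and the bond orders are of Wiberg's kind, in the IAO basis, at B3LYP-D3(BJ)/def2-SVP on the data set's geometries. On the two forming bonds: C8-C6 has made 42% of its change in bond order at the transition state, and C3-O5 has made 42% of its change in bond order. For the breaking bond, C6-O5 has made 58% of its change in bond order. The former double bond appears as C8-C3 with a bond order of 1.48. As to the position of the saddle point, this is a central transition state, and the calculation assigns it a synchronicity of 0.88 at the transition state.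

Answer: a barrier of 70.1 kcal/mol in electronic energy at B3LYP-D3/TZVP in the gas phase (above the separate reactants, each as the data set optimised it on its own); C8-C6 at 2.34 Å and C3-O5 at 1.98 Å and C6-O5 at 2.15 Å at the transition state. A second calculation, at the more reliable ωB97M-V/def2-TZVP//B3LYP-D3(BJ)/def2-SVP and with each molecule at its lowest located minimum, gives this step a forward barrier of 79.4 kcal/mol.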